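In this case the forecaster could see the structures, the bonds that change, the level and the medium; it could see no number from the calculation, and therefore neither an energy nor a geometry of the saddle point.

The reaction as drawn is `C/[CH:9]=[CH:1]/[CH:4]=[CH2:7].c1coc([CH:3]=[O:6])n1>>C[C@@H:9]1[CH:1]=[CH:4][CH2:7][O:6][C@H:3]1c1ncco1`. As drawn, from left to right, this step is a hetero-Diels-Alder reaction of a diene with a heterodienophile. Partner A is `[CH2:7]=[CH:4]/[CH:1]=[CH:9]/C`, which bears C1, C4, C7 and C9, and partner B is `[O:6]=[CH:3]c1ncco1`, which bears C3 and O6.

The drawing alone settles a good deal. C9 carries the methyl group, C7 is the unsubstituted end of the diene chain, and C3 is the carbonyl carbon attached to the oxazole ring. Two bonds form, C9-C3 and C7-O6, and they close a six-membered ring containing one oxygen atom. In the product C1-C4 rises to a double bond, while C9-C1, C4-C7 and C3-O6 each drop to a single bond.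

The forecaster reasoned that the oxazole ring would pull electron density from the carbonyl group and make C3 a better acceptor. It expected this to lower the barrier relative to a plain aldehyde. The forecaster reasoned that the methyl group would push electron density into its end of the diene. The forecaster judged the height of the barrier from the pairing of an activated aldehyde with an alkyl diene in a thermal, uncatalysed reaction. The forecaster argued that the two new bonds would differ in character. It expected the C9-C3 contact to be substantially developed at the saddle point. The C7-O6 contact should still be long there. The forecaster concluded that the saddle would sit early on the path, since the new bonds would be unequally advanced and the step would release energy.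

The calculation then supplies the quantities that the structures could only suggest. The path has a single stage. Energies need a stated convention before any of them can be compared: unless something else is named, barriers are counted from the separated molecules and given in electronic energy, in the gas phase, at B3LYP-D3(BJ)/def2-TZVP//B3LYP-D3(BJ)/def2-SVP. The path computed for this step runs through the exo saddle point, though the endo one is lower in energy. For the step as a whole, the calculation yields a reaction energy of -16.7 kcal/mol in electronic energy between the separate, relaxed molecules of the two sides at B3LYP-D3(BJ)/def2-TZVP//B3LYP-D3(BJ)/def2-SVP in the gas phase.

The surrounding medium is a separate question from the method. Going from the gas phase to the SMD (solvation model based on density) continuum model of acetonitrile at B3LYP-D3(BJ)/def2-SVP, in electronic energy, raises the barrier, counted from the separated molecules, by 1.2 kcal/mol. Going from the gas phase to the SMD (solvation model based on density) continuum model of toluene at B3LYP-D3(BJ)/def2-SVP, in electronic energy, raises the barrier, counted from the separated molecules, by 1.1 kcal/mol.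

How strongly does the height depend on the choice of functional and basis set? Keeping the structures of the saddle point and of the minima on both sides as B3LYP-D3(BJ)/def2-SVP gave them, the barrier in electronic energy above the separated molecules in the gas phase is 17.9 kcal/mol at B3LYP-D3(BJ)/def2-SVP, 26.5 kcal/mol at B3LYP/6-31G(d), 23.0 kcal/mol at M06-2X/def2-TZVP, 24.0 kcal/mol at ωB97X-D/6-311+G(d,p) and 22.1 kcal/mol at B3LYP-D3(BJ)/def2-TZVP. The blind forecast of 23.0 kcal/mol for the barrier in electronic energy above the separated molecules at B3LYP-D3(BJ)/def2-TZVP//B3LYP-D3(BJ)/def2-SVP in the gas phase lies 0.9 kcal/mol over the calculated value and counts as a hit.

The frontier orbitals of the separate molecules come into view here. Partner A brings the HOMO of partner A at -6.2 eV at B3LYP-D3(BJ)/def2-SVP and the LUMO of partner A at -0.8 eV at B3LYP-D3(BJ)/def2-SVP. Partner B brings the HOMO of partner B at -7.6 eV at B3LYP-D3(BJ)/def2-SVP and the LUMO of partner B at -2.3 eV at B3LYP-D3(BJ)/def2-SVP. The gap from the HOMO of partner B to the LUMO of partner A at B3LYP-D3(BJ)/def2-SVP, 6.8 eV, is larger than the gap from the HOMO of partner A to the LUMO of partner B at B3LYP-D3(BJ)/def2-SVP, 3.9 eV.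

The geometry of the saddle point is the next matter, beginning with the carbon-carbon contact of the new ring. The optimised structure has C9-C3 at 2.19 Å at the transition state. The forecast of 2.08 Å for C9-C3 is 0.11 Å shorter than the calculated value and counts as a hit. The oxygen end of the ring shows C7-O6 at 1.90 Å. The forecast of 2.45 Å for C7-O6 is 0.55 Å longer than the calculated value. The closed ring carries C9-C3 at 1.56 Å at the product end of the path and C7-O6 at 1.42 Å.

The electronic description of the same structure needs its own convention: the charges are IAO charges and the bond orders are of Wiberg's kind, in the IAO basis, at B3LYP-D3(BJ)/def2-SVP. The two new contacts have a bond order of 0.39 for C9-C3 at the transition state and a bond order of 0.44 for C7-O6. Along the old diene chain the saddle point has a bond order of 1.45 for C1-C4, a bond order of 1.41 for C9-C1 and a bond order of 1.39 for C4-C7. The carbonyl bond of partner B shows a bond order of 1.40 for C3-O6. Between the partners, partner A has given up 0.24 e of charge at the transition state, and partner B has taken up 0.24 e of charge at the transition state.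

Progress can also be stated bond by bond: C9-C3 stands at 40% of its change in bond order at the transition state, and C7-O6 stands at 46% of its change in bond order. The forecaster's expectation that C7-O6 would lag behind C9-C3 does not hold: by this measure C7-O6 is slightly ahead. On average the two forming bonds stand at 43% of their change in bond order. The blind forecast that the transition state would be early does not hold: the transition state is central. With the geometries unchanged, a better level, ωB97M-V/def2-TZVP, gives this step a barrier of 23.7 kcal/mol and a reaction energy of -26.6 kcal/mol.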